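We begin at the reactant end, with two molecules on the board and no bond yet between them. One is `CS[CH:3]=[C:2]=O` and the other is `CS[CH:8]=[C:6]=O`: the same compound twice, with different labels on its atoms. Take the left-hand one. A methyl group is bonded to sulfur, the sulfur is bonded to C3, C3 carries one hydrogen and is doubly bonded to C2, and C2 is doubly bonded to oxygen. The right-hand one repeats this arrangement, with C8 in the place of C3 and C6 in the place of C2. Each molecule brings one carbon bearing sulfur and one carbon bearing oxygen.

As drawn, from left to right, this step is a [2+2] cycloaddition of two ketenes to a cyclobutane-1,3-dione. The drawn product is `CS[C@H:3]1[C:2](=O)[C@H:8](SC)[C:6]1=O`, a four-membered ring. Going round it, we meet a carbon bearing sulfur, a carbonyl carbon, a carbon bearing sulfur and a carbonyl carbon. Reading the labels across the arrow, C3-C6 forms and C2-C8 forms. C3-C2 drops to a single bond, and C8-C6 drops to a single bond. Each new bond joins the sulfur-bearing carbon of one molecule to the oxygen-bearing carbon of the other.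

That leaves us with some open questions for the board. Where along the path does the transition state lie? How high is the barrier? Do C3-C6 and C2-C8 change together, or one after the other?

We need two conventions in place before we go on. What follows is electronic energy at B3LYP-D3(BJ)/def2-SVP in the gas phase wherever nothing else is named, with each barrier counted from the complex of the two partners. The bond orders are of Wiberg's kind, in the IAO basis and the charges are IAO charges.

Now we follow the path, and we keep our eyes on two contacts between carbons, C3 to C6 and C2 to C8. Here is where the atoms stand at the start of the stretch: at 2% of the stretch of the path in which the bonds change the electronic energy at B3LYP-D3(BJ)/def2-SVP in the gas phase is 10.7 kcal/mol above the complex of the two partners, with C3-C6 at 2.43 Å (bond order 0.10), C2-C8 at 2.95 Å (0.01).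

Next we look for the top of the climb. The transition state lies at 26% of the stretch of the path in which the bonds change, and judged by how far the bond changes have come, the transition state is early. How high is that top? The calculation puts it at a barrier in electronic energy above the complex of the two partners at B3LYP-D3(BJ)/def2-SVP in the gas phase that comes to 18.5 kcal/mol. Beside it stands a barrier in electronic energy above the complex of the two partners at ωB97M-V/def2-TZVP//B3LYP-D3(BJ)/def2-SVP in the gas phase that comes to 22.4 kcal/mol.

Now the question of sequence, with the two new bonds side by side. Along the path C3-C6 changes before C2-C8. Where does each one reach its midpoint? C3-C6 is half changed at 23% of the stretch of the path in which the bonds change, and C2-C8 is half changed at 60% of that stretch. Does the path pause anywhere between those two places? The path runs in one stage.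

We move on to the far part of the stretch and look once more at the same two contacts. There, at 98% of the stretch of the path in which the bonds change the electronic energy at B3LYP-D3(BJ)/def2-SVP in the gas phase is 4.9 kcal/mol below the complex of the two partners, with C3-C6 at 1.54 Å (bond order 0.92), C2-C8 at 1.64 Å (0.83). In the calculation, the point at 98% of that stretch is not the path's end: its energy stands 14.8 kcal/mol above the minimum at the product end of the path. The step as a whole comes out with a reaction energy of -19.7 kcal/mol in electronic energy between the minima at the two ends of the path at B3LYP-D3(BJ)/def2-SVP in the gas phase.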